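In `C[CH2:5][OH:8].COc1cccc([C:6](C(F)F)=[O:7])c1>>C[CH:5]=[O:8].COc1cccc([C@H:6](C(F)F)[OH:7])c1`, two bonds have to be made and two broken. H5-C6 and H8-O7 form; H5-C5 and O8-H8 break. C5-O8 rises to a double bond, and C6-O7 drops to a single bond. Read from the structures, H5 passes from carbon to carbon, from C5 of the alcohol `C[CH2:5][OH:8]` to C6 of the ketone `COc1cccc([C:6](=[O:7])C(F)F)c1`, and H8 passes from oxygen to oxygen, from O8 to O7. C6 carries the difluoromethyl group and the ring with its methoxy group; C5 carries a methyl group. The alcohol ends as `CC=O`, and the ketone ends as `COc1cccc([C@@H](O)C(F)F)c1`. The step drawn here, read from left to right, is an uncatalysed transfer of two hydrogens from an alcohol to a carbonyl group.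

The saddle point of this step and the minima on both sides were optimised at B3LYP-D3(BJ)/def2-SVP in the gas phase, and the other levels are single points on those geometries. How high does the saddle point stand above the separated molecules? How far does that number differ when the geometries are taken to B3LYP-D3(BJ)/6-31G(d), a change of basis set alone, and to ωB97X-D/def2-TZVP, where functional and basis set both differ? And what energy separates the two sides of the equation at each of these levels? Energies are given in electronic energy at B3LYP-D3(BJ)/def2-SVP in the gas phase and a barrier is counted from the separated molecules, unless something else is named.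

Take the change of basis set to begin with. With B3LYP-D3(BJ)/def2-SVP as the reference, B3LYP-D3(BJ)/6-31G(d)//B3LYP-D3(BJ)/def2-SVP gives a barrier, counted from the separated molecules, that is 3.7 kcal/mol higher, in electronic energy in the gas phase. Next comes the change of both functional and basis set. With B3LYP-D3(BJ)/def2-SVP as the reference, ωB97X-D/def2-TZVP//B3LYP-D3(BJ)/def2-SVP gives a barrier, counted from the separated molecules, that is 8.3 kcal/mol higher, in electronic energy in the gas phase.

Now the barriers themselves, beginning at the level of the geometry. Here the calculation arrives at an 18.8 kcal/mol barrier above the separated molecules, in electronic energy at B3LYP-D3(BJ)/def2-SVP in the gas phase. The single points with the other basis set come to a 22.5 kcal/mol barrier above the separated molecules, in electronic energy at B3LYP-D3(BJ)/6-31G(d)//B3LYP-D3(BJ)/def2-SVP in the gas phase. The remaining single points yield a 27.1 kcal/mol barrier above the separated molecules, in electronic energy at ωB97X-D/def2-TZVP//B3LYP-D3(BJ)/def2-SVP in the gas phase.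

What of the two sides of the equation, the alcohol and ketone on the left, the aldehyde and alcohol on the right? The level of the geometry returns a reaction energy of -0.9 kcal/mol between the separate, relaxed molecules of the two sides, in electronic energy at B3LYP-D3(BJ)/def2-SVP in the gas phase. The single points with the other basis set give a reaction energy of 0.5 kcal/mol between the separate, relaxed molecules of the two sides, in electronic energy at B3LYP-D3(BJ)/6-31G(d)//B3LYP-D3(BJ)/def2-SVP in the gas phase. The remaining single points give a reaction energy of -1.5 kcal/mol between the separate, relaxed molecules of the two sides, in electronic energy at ωB97X-D/def2-TZVP//B3LYP-D3(BJ)/def2-SVP in the gas phase.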